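`Cl[C:3]#[N+:1][O-:2].COC(=O)[C:6]#[C:7]C(C)(C)C`

The groups at the reacting atoms can be read off the drawing: a chlorine atom on C3 of the nitrile oxide, a methyl ester group on C6 of the alkyne and a tert-butyl group on C7, as in `Cl[C:3]#[N+:1][O-:2].COC(=O)[C:6]#[C:7]C(C)(C)C>>COC(=O)[c:6]1[o:2][n:1][c:3](Cl)[c:7]1C(C)(C)C`. The step drawn here, read from left to right, is a 1,3-dipolar cycloaddition of a nitrile oxide to an alkyne. In the nitrile oxide, C3 carries the chlorine atom and is triple-bonded to N1, and N1 is singly bonded to O2. The formal charges as drawn are a plus on N1 and a minus on O2. In the alkyne, the carbonyl carbon of the ester group is bonded directly to C6, and the quaternary carbon of the tert-butyl group directly to C7. Each alkyne carbon thus bears one substituent, and neither bears a hydrogen. The two ends of the triple bond differ, so two pairings of the ends can be drawn. The reaction as drawn takes one of them: C3 meets C7, the carbon with the tert-butyl group, and O2 meets C6, the carbon with the ester group. C3-C7 and O2-C6 are the two new bonds. At the saddle point the reacting atoms C3, N1, O2, C6 and C7 form a ring of five atoms. C3-N1, a triple bond in the nitrile oxide, drops to a double bond as drawn. C7-C6, a triple bond in the alkyne, drops to a double bond too. N1-O2 is drawn as a single bond on both sides. The product is an isoxazole, a ring of five atoms with no formal charges, in which C3 bears the chlorine atom, C7 the tert-butyl group and C6 the ester group. The geometries come from B3LYP-D3(BJ)/def2-SVP; the barriers, electronic energies in the gas phase, count from the separated molecules. Between B3LYP-D3(BJ)/def2-SVP and ωB97M-V/def2-TZVP this step's barrier moves by +5.5 kcal/mol: from 7.2 kcal/mol to 12.7 kcal/mol. In its class, 111 steps computed alike, the same change comes to +4.4 kcal/mol in the median and to between +3.4 kcal/mol and +6.1 kcal/mol in eight of ten: this step lies inside that span. Add the class's median to a barrier at B3LYP-D3(BJ)/def2-SVP: in eight of ten or more of these steps the sum lay within 1.7 kcal/mol of the barrier at ωB97M-V/def2-TZVP; on a next step of the class allow for as much. This step's own sum, 11.6 kcal/mol, misses its barrier at ωB97M-V/def2-TZVP by 1.1 kcal/mol: within the allowance; with nothing added the two barriers lie 5.5 kcal/mol apart; this step is one of the 111 steps counted.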